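I begin with what the forecaster had in front of it. It could see the two structures, the bonds that change, the level and the medium. It could see no number from the calculation. Here is the step as drawn: `COC(=O)C[N+:3](=[CH2:9])[O-:7].CN(C)[CH:8]=[CH2:2]>>COC(=O)C[N:3]1[CH2:9][CH2:2][C@H:8](N(C)C)[O:7]1`. The step drawn here, read from left to right, is a 1,3-dipolar cycloaddition of a nitrone to an alkene. Partner A is `[CH2:9]=[N+:3]([O-:7])CC(=O)OC`, which bears N3, O7 and C9, and partner B is `[CH2:2]=[CH:8]N(C)C`, which bears C2 and C8.

I read the drawing before anything else. N3 is bonded to both O7 and C9. N3 carries a formal positive charge and O7 a formal negative one. C9 is a methylene end, doubly bonded to N3. N3 also bears a methylene group with the ester group on it. In partner B, C8 bears the dimethylamino group and C2 is the terminal methylene. Two bonds form: C9-C2 and O7-C8. C9-N3 drops to a single bond, and so does C2-C8. The product ring has five atoms: N3, C9, C2, C8 and O7. That much is settled by the structures alone.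

The forecaster reasoned that C9 would be the electrophilic end of partner A. It reasoned that the amino nitrogen on C8 would push electron density onto C2. C2 should then be the nucleophilic end of partner B. The forecaster judged the pull between these two ends to be strong. It expected the bond between C9 and C2 to be well advanced at the transition state, and it expected O7-C8 to be still long. The forecaster thought the ester-bearing methylene would make partner A a slightly better electrophile. It expected that effect to lower the barrier. It expected an early transition state, since it pictured a considerably exothermic ring closure.

Now I turn to the calculation, and I start with the frontier orbitals. Which pair faces the smaller gap? One pairing sets the HOMO of partner B at -5.3 eV at B3LYP-D3(BJ)/def2-SVP against the LUMO of partner A at -0.7 eV at B3LYP-D3(BJ)/def2-SVP. The other sets the HOMO of partner A at -6.1 eV at B3LYP-D3(BJ)/def2-SVP against the LUMO of partner B at 1.1 eV at B3LYP-D3(BJ)/def2-SVP. The gap from the HOMO of partner A to the LUMO of partner B at B3LYP-D3(BJ)/def2-SVP, 7.2 eV, is larger than the gap from the HOMO of partner B to the LUMO of partner A at B3LYP-D3(BJ)/def2-SVP, 4.6 eV.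

Next comes the saddle point itself. I take the carbon end of the ring. The optimised structure has C9-C2 at 2.08 Å at the transition state. The forecast of 2.15 Å for C9-C2 came out 0.07 Å too long, which counts as a hit. I move on to the oxygen end. Here the structure has O7-C8 at 2.46 Å. The forecast of 2.45 Å for O7-C8 came out 0.01 Å too short, which counts as a hit. I want a yardstick for both distances. My yardstick is C9-C2 at 1.53 Å at the product end of the path and O7-C8 at 1.47 Å.

Distances alone leave the electrons out, so I want bond orders. By bond order is meant the Wiberg bond order in the IAO basis, by charge the IAO charge, at B3LYP-D3(BJ)/def2-SVP. The pair of new bonds has C9-C2 with a bond order of 0.45 at the transition state and O7-C8 with a bond order of 0.21. The bonds of the old frame stand with C9-N3 with a bond order of 1.34, C2-C8 with a bond order of 1.43 and N3-O7 with a bond order of 1.16. How far have the new bonds come? C9-C2 has made 45% of its change in bond order, and O7-C8 has made 23% of its change in bond order. On average the two forming bonds stand at 34% of their change in bond order. The calculation adds a synchronicity of 0.68 at the transition state. Where on the path does the saddle point sit? The blind forecast that the transition state would be early holds: the saddle point is early. I note the sequence as well. Along the path C9-C2 changes before O7-C8, and the path runs in one stage.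

I check the four atoms at the ends of the new bonds. Each charge needs its value from the reactant end beside it. C9 shows -0.27 e on C9 at the reactant end of the path and -0.17 e on C9 at the transition state. C2 shows -0.44 e on C2 at the reactant end of the path and -0.36 e on C2 at the transition state. O7 shows -0.52 e on O7 at the reactant end of the path and -0.55 e on O7 at the transition state. C8 shows -0.01 e on C8 at the reactant end of the path and 0.00 e on C8 at the transition state.

I have kept the energies for the end. Here the level is ωB97M-V/def2-TZVP//B3LYP-D3(BJ)/def2-SVP in the gas phase, energies are told in electronic energy with zero-point energy and a barrier is measured from the separated molecules, save where something else is named. This step's numbers are for its endo transition state. I take the whole step from one side to the other. The calculation sets it at a reaction energy of -31.9 kcal/mol at ωB97M-V/def2-TZVP//B3LYP-D3(BJ)/def2-SVP in the gas phase, in electronic energy with zero-point energy, between the separate, relaxed molecules of the two sides. That leaves one question: how high is the climb to the saddle point? The calculation gives a barrier of 11.8 kcal/mol at ωB97M-V/def2-TZVP//B3LYP-D3(BJ)/def2-SVP in the gas phase, in electronic energy with zero-point energy, above the separated molecules. The blind forecast of 13.0 kcal/mol for the barrier in electronic energy with zero-point energy above the separated molecules at ωB97M-V/def2-TZVP//B3LYP-D3(BJ)/def2-SVP in the gas phase came out 1.2 kcal/mol too high, which counts as a hit.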